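What is drawn? The methoxymethyl member runs `COC[N:3]=[N+:6]=[N-:9].COCC[C:1]#[CH:2]>>COCC[c:1]1[n:9][n:6][n:3](COC)[cH:2]1`, and the trifluoromethyl member runs `COC[N:3]=[N+:6]=[N-:9].FC(F)(F)C[C:1]#[CH:2]>>COC[n:3]1[n:6][n:9][c:1](CC(F)(F)F)[cH:2]1`. The azide is identical in both: a methoxymethyl group sits on N3, N6 is the central nitrogen and N9 is the terminal one. On the alkyne, C2 carries a hydrogen and C1 carries a methylene.

Where does the change sit? The methylene on C1 carries the group that varies. In one member this is a methoxymethyl group, and in the other a trifluoromethyl group. It stands on no atom that gains a bond, but on a neighbour of one, the methylene.

Which bonds must form? N3-C2 forms and N9-C1 forms. The drawn product is a ring of five atoms, with the chain on C1 and the hydrogen on C2.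

What would one expect from these structures? The forecaster reasoned that the three fluorines would pull electron density through the methylene. It reasoned that this pull would lower the empty orbital of the alkyne and strengthen its interaction with the filled orbital of the azide. The methoxy oxygen should change little, and the methylene should damp the effect of the fluorines. The forecaster expected the trifluoromethyl member to have the lower barrier, and it guessed a figure for the gap.

The setting, unless another is named: electronic energy, ωB97M-V/def2-TZVP//B3LYP-D3(BJ)/def2-SVP, the gas phase, with a barrier measured from the separated molecules. Concerning the direction, the blind forecast that the trifluoromethyl member would have the lower barrier holds: the barrier in electronic energy above the separated molecules at ωB97M-V/def2-TZVP//B3LYP-D3(BJ)/def2-SVP in the gas phase for the trifluoromethyl member, 18.2 kcal/mol, is lower than that for the methoxymethyl member, 20.8 kcal/mol. The blind forecast of 1.0 kcal/mol for the gap by which the trifluoromethyl member would lie below the other, both barriers taken in electronic energy above the separated molecules at ωB97M-V/def2-TZVP//B3LYP-D3(BJ)/def2-SVP in the gas phase, came out 1.6 kcal/mol too small, which counts as a hit. In the calculation, the barrier in electronic energy above the separated molecules at ωB97M-V/def2-TZVP//B3LYP-D3(BJ)/def2-SVP in the gas phase of the methoxymethyl member lies 2.6 kcal/mol above that of the trifluoromethyl member.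

What happens at each transition state? Bond orders are Wiberg bond orders in the IAO basis, at B3LYP-D3(BJ)/def2-SVP. The bonds to ask about are N9-C1, at the carbon that carries the chain, and then N3-C2. At the transition state of the trifluoromethyl member, N3-C2 and N9-C1 are about equally far along, and N3-C2 and N9-C1 are about equally far along at the transition state of the methoxymethyl member.

How do the two members compare in progress? The two members are about the same in the mean share of their change in bond order that the two forming bonds have made, the share of its change in bond order that N3-C2 has made, the share of its change in bond order that N9-C1 has made and the synchronicity, all at the transition state. As for the place on the path, the transition state is early in both members.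

Where does the step end? The reaction energy in electronic energy between the separate, relaxed molecules of the two sides at ωB97M-V/def2-TZVP//B3LYP-D3(BJ)/def2-SVP in the gas phase for the methoxymethyl member, -75.2 kcal/mol, is higher than that for the trifluoromethyl member, -76.6 kcal/mol.

How far does the gap hang on the method? The barrier in electronic energy above the separated molecules at B3LYP-D3(BJ)/def2-SVP in the gas phase for the trifluoromethyl member, 12.7 kcal/mol, is lower than that for the methoxymethyl member, 15.0 kcal/mol.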